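Take a look at this step with me, as drawn: `CC(C)C[C:9]1=[CH:4][C@H:1](C)[N:7]=[N:6][CH2:2]1>>CC(C)C[C:9](/[CH:4]=[CH:1]/C)=[CH2:2].[N:7]#[N:6]`. What sits on the atoms that react? Start with C1: it carries a methyl group and one hydrogen, and it is the one stereocentre of the reactant. Next to it stands C4, which carries one hydrogen and nothing else. C9 carries the isobutyl group, a methylene that links it to a carbon with two methyl groups. And C2? It is a methylene, with two hydrogens and no other group. The two nitrogens, N6 and N7, carry no group at all.

As drawn, from left to right, this step is a retro-Diels-Alder loss of dinitrogen from a 3,6-dihydropyridazine to a diene.

What does the ring of the reactant look like? Walk round it: C9, C4, C1, N7, N6, C2 and back to C9, six atoms in all, four carbons and two nitrogens. C4 and C9 are joined by a double bond, N6 and N7 by another. C1 and C2 are the two carbons tied to nitrogen, one on each side of the nitrogen pair.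

Which bonds have to go? C1-N7 breaks and C2-N6 breaks, and these are the only two links between the nitrogen pair and the carbons. Cut them, and the ring is open, so the carbons leave as one open chain and the nitrogens as a separate molecule.

What happens to the bonds that stay? C1-C4 rises to a double bond. C9-C2 rises to a double bond. C4-C9 drops to a single bond. N6-N7 rises to a triple bond. No new link appears between atoms that were apart: every other change is a change of order on a bond already there.

Now count along the product chain. C2, C9, C4 and C1 are four carbons in a row, with a double bond at each end and a single bond in the middle: that is the diene. The isobutyl group stays on C9, an inner carbon of the diene, right beside the terminal methylene C2. The methyl group stays on C1, at the other end of the diene, and the double bond C1-C4 is drawn trans. C1 is no longer a stereocentre. N6 and N7 leave bonded to each other and to nothing else.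

Counted from the minimum at the reactant end of the path, the energies are electronic, at B3LYP-D3(BJ)/def2-SVP in the gas phase; how far a bond has come is measured by the share made of its change in Wiberg bond order from end to end of the path. 9.3 kcal/mol is the barrier, -31.4 kcal/mol the reaction energy. The saddle point in numbers: C1-N7 1.85 Å (bond order 0.56) and C2-N6 1.81 Å (bond order 0.61). 38%: so far, on the mean, the two breaking bonds have come at the saddle point; over 274 steps of the class, computed alike, the median is 38%, and the middle eight tenths run from 35% to 41%: this step lies inside that span. Up to a reaction energy of -31.5 kcal/mol, their median, these steps make up the more downhill half, with saddle points at a median of 38%; the other half at 39%: within a point of each other: in this class the two halves do not part; this step is of the less downhill half. Its class beside two others computed alike, in the order of their median reaction energies; each gives that median and the median of how far the bonds have come at the saddle points: this step's class, 274 steps: -31.5 kcal/mol, 38%; a 1,3-dipolar cycloaddition of a sulfine (a thiocarbonyl oxide) to an alkene, 299 steps: -30.6 kcal/mol, 37%; a Chugaev elimination, 42 steps: +2.6 kcal/mol, 45%. In this step's class the bonds have come within 3 points of the class's median in eight of ten or more of the steps: so much to allow for on a next step of the class. At the more reliable ωB97M-V/def2-TZVP the median reaction energy for the 1,3-dipolar cycloaddition of a sulfine to an alkene would be about -27 kcal/mol in place of -30.6 kcal/mol.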